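Which bonds have to be made and broken in `C=C/[CH:4]=[N+:3](/C)[O-:7].C/[CH:1]=[N:8]/C>>C=C[C@H:4]1[N:3](C)[O:7][N:8](C)[C@H:1]1C`? As drawn, from left to right, this step is a 1,3-dipolar cycloaddition of a nitrone to an imine. This way round is one of two ways in which these two partners could add; calculation alone does not settle which way such partners take in an experiment. You make two bonds: C4-C1 forms and O7-N8 forms. And what is broken? As drawn, no atom leaves its partner: C4-N3 drops to a single bond, and C1-N8 drops to a single bond. Now look at what each molecule brings. In the nitrone, C4 carries one hydrogen and a vinyl group, N3 carries a methyl group and a formal plus charge, and O7 carries a formal minus charge. In the imine, C1 carries one hydrogen and a methyl group, and N8 carries a methyl group. What do you get? One neutral molecule with a five-membered ring, running C4, N3, O7, N8, C1, with N3 and O7 free of formal charge. C4 and C1 are stereocentres of that ring. The transition state of this path is exo. A barrier is counted from the separated molecules; no structure was relaxed in a solvent model: each such model acts on the gas-phase geometries as they are; the barriers told here are electronic energies, all at B3LYP-D3(BJ)/def2-SVP. For this step the calculation gives a barrier of 31.0 kcal/mol in a conductor-like polarizable continuum model of acetonitrile and of 30.5 kcal/mol in the SMD (solvation model based on density) continuum model of acetonitrile: a change of -0.5 kcal/mol. Taking the 65 counted steps of the class together, the median shift of the barrier is -1.1 kcal/mol; eight of ten lie between -1.7 kcal/mol and -0.6 kcal/mol; this step, itself not counted, lies above that span; this step carries the note above, and most steps with such a note were left out of such counts. As for a further step of this class, the barrier in the SMD model of acetonitrile is estimated as the one in the conductor-like model of acetonitrile less 1.1 kcal/mol, in most cases within 0.6 kcal/mol, the span's greatest distance from the median; the margin speaks of the shift alone and leaves open whether either model is right; at 0.6 kcal/mol the margin is over half of the median's 1.1 kcal/mol: the rule says which way the barrier shifts rather than how far. Taking this step as the case, 31.0 kcal/mol less 1.1 kcal/mol is 29.9 kcal/mol, beside 30.5 kcal/mol computed in the SMD model of acetonitrile; the two lie 0.6 kcal/mol apart, inside the margin; had nothing been taken off, only 0.5 kcal/mol would lie between the two: this step is served better without the rule; the margin goes by the span's longer side, so a step past the end that lies nearer the median may still be inside it.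

How often such an estimate holds was counted on some computed cases of the class; for further cases it may hold less often.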